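Student's question: which bonds change when this ketene meets this alkyne, and what barrier does the calculation give?

Start with the groups at the reacting atoms, as drawn: `C[C:9](=[O:3])[CH:1]=[C:4]=[O:7].FC(F)(F)[C:10]#[CH:5]>>C[c:9]1[o:3][c:10](C(F)(F)F)[cH:5][c:4](=[O:7])[cH:1]1`. As drawn, from left to right, this step is a [4+2] cycloaddition of an alpha-oxoketene with an alkyne to a 4H-pyran-4-one.

In the alpha-oxoketene, C4 is the ketene carbon, double-bonded to both C1 and O7. C1 carries one hydrogen and links C4 to C9, the carbonyl carbon that bears a methyl group and the oxygen O3. In the alkyne, C10 carries the trifluoromethyl group and C5 carries a hydrogen, with a triple bond between them. Two bonds form: O3-C10 joins the carbonyl oxygen to the substituted alkyne carbon, and C4-C5 joins the ketene carbon to the hydrogen-bearing alkyne carbon. The new ring has six atoms: O3, C10, C5, C4, C1 and C9. Within it, C10-C5 drops to a double bond, O3-C9 drops to a single bond, C1-C4 drops to a single bond, and C9-C1 rises to a double bond.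

All barriers rest on electronic energies from B3LYP-D3(BJ)/def2-SVP; the geometries are those optimised in the gas phase, and a solvent model enters by single-point energies on them; every barrier is taken from the separated molecules. For this step a barrier of 14.7 kcal/mol in the gas phase stands beside one of 17.4 kcal/mol in a conductor-like polarizable continuum model of acetonitrile: a change of +2.7 kcal/mol. In the class as counted, 277 steps, this change of medium moves the barrier by +2.6 kcal/mol in the median; +1.4 kcal/mol to +3.3 kcal/mol covers eight of ten steps; this step belongs to those counted and lies within that span. When a further step of the class is taken up, add 2.6 kcal/mol to the value in the gas phase, and the result estimates that step's barrier in the conductor-like model of acetonitrile; the margin that goes with the estimate is 1.2 kcal/mol (so far does the span reach from its median); the margin is on the shift alone, not on how true the continuum model is. With this step's own numbers the rule reads 14.7 kcal/mol plus 2.6 kcal/mol, or 17.3 kcal/mol; the barrier computed in the conductor-like model of acetonitrile is 17.4 kcal/mol, a distance of 0.1 kcal/mol, inside the margin; without the 2.6 kcal/mol of the rule the gap is 2.7 kcal/mol. With the geometries unchanged, a better level, ωB97M-V/def2-TZVP, gives this step a gas-phase barrier of 22.7 kcal/mol.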